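Let us start with what the forecaster had in front of it, and what it lacked. It had the two drawn structures, `[H]/[N:9]=[CH:2]/[C:7](=[O:3])[NH:8]C` going to `C[NH:8][NH:9][CH:2]=[C:7]=[O:3]`, the list of bonds that change, and the method to be used. It had no energy, no length and no bond order from any calculation. You are in the same position for the next few minutes, so look at the drawing with me.

What can you read off directly? The reactant carries an amide: C7 is bonded to O3, to N8 and to C2, and N8 bears a methyl group. C2 is doubly bonded to N9, an imine nitrogen with one hydrogen. In the product N8 no longer sits on C7. The N8-C7 bond breaks, and the N8-N9 bond forms. What remains of the carbon skeleton is drawn as a cumulated chain through C2, C7 and O3. The C7-C2 bond rises to a double bond, and the C2-N9 bond drops to a single bond. Which atoms close the loop while N8 moves across? N8, C7, C2 and N9, a ring of four, with O3 outside it.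

Now the forecaster's reasoning. The forecaster reasoned that the amide nitrogen's lone pair is stabilised by its conjugation with the carbonyl group, and that this stabilisation would have to be given up. It thought the product would be much less stable than the amide, so the step should cost a great deal of energy. From that the forecaster concluded that the transition state should look like the product. The forecaster judged a four-membered loop with a nitrogen passing between two centres to be an unfavourable arrangement, and it expected poor overlap at both ends at once. The methyl group and the hydrogen on N9 were thought to matter little. A very high barrier was therefore expected. For the geometry, the forecaster argued that the old bond should already be substantially stretched, and that the new bond should be approaching its final length.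

So much for reasoning from a drawing. Where do the two bonds stand at the saddle point? Take the new one to begin with. The optimised structure has an N8-N9 distance of 1.81 Å at the transition state, on the way to an N8-N9 distance of 1.41 Å at the product end of the path. On that length, the blind forecast of 1.68 Å for N8-N9 at the transition state came out 0.13 Å too short, which counts as a hit.

And the amide bond? It starts from an N8-C7 distance of 1.35 Å at the reactant end of the path, and the saddle point shows an N8-C7 distance of 1.59 Å at the transition state. The forecast of 2.05 Å for N8-C7 came out 0.46 Å too long.

Lengths are one measure; how far has each bond come electronically? A convention is needed here: charges are IAO charges and bond orders are Wiberg bond orders in the IAO basis, at B3LYP-D3(BJ)/def2-SVP. By that measure N8-N9 has made 66% of its change in bond order at the transition state, while N8-C7 has made 38% of its change in bond order. You can also ask for the pair as a whole: on average the two forming and breaking bonds stand at 52% of their change in bond order. That brings us to the place of the saddle point along the path. The blind forecast that the transition state would be late does not hold: the saddle point is central.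

What does the motion over the top look like? The vibrational analysis yields a single imaginary frequency of 840i cm-1, and in it N8-N9 makes up 87% of the stretching of the two forming and breaking bonds in the imaginary mode.

The energies remain. Before any of them, the convention: the level is ωB97M-V/def2-TZVP//B3LYP-D3(BJ)/def2-SVP in the gas phase and the energies are given in electronic energy, unless something else is named; a barrier is counted from the minimum at the reactant end of the path. How do the two ends of the path compare? Between them the calculation finds a reaction energy of 57.1 kcal/mol in electronic energy between the minima at the two ends of the path at ωB97M-V/def2-TZVP//B3LYP-D3(BJ)/def2-SVP in the gas phase. And how high is the pass between them? The saddle point stands for a barrier in electronic energy above the minimum at the reactant end of the path at ωB97M-V/def2-TZVP//B3LYP-D3(BJ)/def2-SVP in the gas phase that comes to 93.7 kcal/mol. For this height, the blind forecast of 64.0 kcal/mol for the barrier in electronic energy above the minimum at the reactant end of the path at ωB97M-V/def2-TZVP//B3LYP-D3(BJ)/def2-SVP in the gas phase came out 29.7 kcal/mol too low.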